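Which groups sit on and next to the reacting atoms in `COC/[N:3]=[C:1](C)/[CH:6]=[C:8](/C)[O:9][C:2](C)=O>>COC[N:3](/[C:1](C)=[CH:6]\[C:8](C)=[O:9])[C:2](C)=O`? N3 carries a methoxymethyl group and stands in a double bond to C1. C1 bears a methyl group and is joined by a single bond to C6, which carries one hydrogen. C6 stands in a double bond to C8, and C8 bears a methyl group and O9. O9 carries the acetyl group, whose carbon is C2; C2 bears a methyl group and a carbonyl oxygen.

As drawn, from left to right, this step is a 1,5-shift of an acyl group from oxygen to nitrogen.

What lies between the two ends of this shift? A chain of five atoms runs N3, C1, C6, C8, O9, with double and single bonds in turn along its first four links: double, single, double, single. Neither molecule holds a ring. In the reactant, C2 is bonded to O9 and has no bond to N3.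

Which bonds are made and which are lost? One bond forms and one breaks. N3-C2 forms, and O9-C2 breaks. The acetyl group stays whole as it passes from one end of the chain to the other, and the methoxymethyl group stays on N3.

What happens to the bonds of the chain? C1-C6 rises to a double bond, and C8-O9 rises to a double bond. N3-C1 drops to a single bond, and C6-C8 drops to a single bond. C6 keeps its hydrogen.

What is new in the product `COC[N:3](/[C:1](C)=[CH:6]\[C:8](C)=[O:9])[C:2](C)=O`? It is an amide at N3, which now bears the acetyl group, the methoxymethyl group and C1, and a ketone at C8, with O9 as its carbonyl oxygen.

Counted from the reactant at its lowest located minimum: electronic energies, gas phase, geometries from B3LYP-D3(BJ)/def2-SVP throughout. The barrier of this step: 5.2 kcal/mol at B3LYP/def2-SVP; 4.6 kcal/mol at B3LYP-D3(BJ)/def2-SVP; the move, -0.6 kcal/mol. Of its class 64 steps are computed alike: for them that move has a median of -1.8 kcal/mol, and eight of ten lie between -4.8 kcal/mol and -0.6 kcal/mol: this step lies at the upper edge of that span. In eight of ten or more of these steps the class's median, added to the barrier at B3LYP/def2-SVP, gave the barrier at B3LYP-D3(BJ)/def2-SVP to within 3.0 kcal/mol: on a next step of the class computed alike allow for that much. This step's own sum, 3.4 kcal/mol, misses its barrier at B3LYP-D3(BJ)/def2-SVP by 1.2 kcal/mol: within the allowance.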